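Where between the starting materials and the product does the transition state of this ring closure lie?

The step as drawn: `FC(F)(F)[C:5]#[N+:7][S-:3].C[C:2](c1cccs1)=[O:4]>>C[C@@:2]1(c2cccs2)[S:3][N:7]=[C:5](C(F)(F)F)[O:4]1`.

As drawn, from left to right, this step is a 1,3-dipolar cycloaddition of a nitrile sulfide to a carbonyl group.

Partner A is `FC(F)(F)[C:5]#[N+:7][S-:3]`, which bears S3, C5 and N7, and partner B is `C[C:2](=[O:4])c1cccs1`, which bears C2 and O4.

Reading the drawing: two bonds form, C5-O4 and S3-C2. O4-C2 drops to a single bond. C5-N7 is a triple bond in partner A and a double bond in the product. The product holds a five-membered ring of sulfur, nitrogen, carbon, oxygen and carbon.

Now the neighbours of the reacting atoms. C5 carries the trifluoromethyl group. C2 carries the methyl group and the thiophene ring. Each new bond ends on a carbon with one of these substituent sets, so both ends of the drawing need checking.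

Open questions for the saddle point: how long are the new contacts, how far has each bond come, and which partner gives electrons?

Lengths come straight from the optimised structure, which has C5-O4 at 1.85 Å and S3-C2 at 2.93 Å at the transition state.

For the progress of the bonds, a note on terms: by bond order is meant the Wiberg bond order in the IAO basis, by charge the IAO charge, at B3LYP-D3(BJ)/def2-SVP.

The two forming bonds compare like this: the bond order of S3-C2 at the transition state, 0.20, is smaller than that of C5-O4, 0.37.

On the drawn multiple bonds, the saddle point has a bond order of 2.16 for C5-N7 at the transition state and a bond order of 1.47 for O4-C2.

C5-O4 stands at 35% of its change in bond order, and S3-C2 stands at 22% of its change in bond order.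

On average the two forming bonds stand at 28% of their change in bond order.

That gives the answer to my opening question: the transition state is early.

Along the path the bonds change in one stage.

Which way does charge flow between the partners? Partner B has given up 0.06 e of charge at the transition state, and partner A has taken up 0.06 e of charge at the transition state.

What motion carries the system across the saddle point? The mode in question has a single imaginary frequency of 380i cm-1, and C5-O4 makes up 84% of the stretching of the two forming bonds in the imaginary mode.

Energies next, and the convention goes down here for later: the setting, unless another is named: electronic energy with zero-point energy, M06-2X/def2-TZVP//B3LYP-D3(BJ)/def2-SVP, the gas phase, with a barrier measured from the complex of the two partners.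

What does bending each partner into shape cost? The electronic distortion energy of partner B at B3LYP-D3(BJ)/def2-SVP in the gas phase, 4.1 kcal/mol, is smaller than that of partner A, 15.9 kcal/mol.

Set against that cost, the calculation has an electronic interaction energy of -18.7 kcal/mol between the two distorted partners at the transition state at B3LYP-D3(BJ)/def2-SVP in the gas phase.

How high is the climb, then? The computed answer is a 14.0 kcal/mol barrier above the complex of the two partners, in electronic energy with zero-point energy at M06-2X/def2-TZVP//B3LYP-D3(BJ)/def2-SVP in the gas phase.

And where does the step end? The ring closure carries a reaction energy that comes to -28.3 kcal/mol between the minima at the two ends of the path, in electronic energy with zero-point energy at M06-2X/def2-TZVP//B3LYP-D3(BJ)/def2-SVP in the gas phase.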